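`COc1cccc([SiH2:1][N:8](C)[C:7](C)=[O:2])c1`

There is one bond to make, Si1-O2, and one to break, Si1-N8, in `COc1cccc([SiH2:1][N:8](C)[C:7](C)=[O:2])c1>>COc1cccc([SiH2:1][O:2]/[C:7](C)=[N:8]/C)c1`. As drawn, from left to right, this step is a 1,3-shift of a silyl group from nitrogen to oxygen.

Reading the drawing the way I read any substrate, silicon carries two hydrogens and a benzene ring with a methoxy group, and it starts out on nitrogen N8, which also holds a methyl group. C7 bears the other methyl group. Across the step, N8-C7 rises to a double bond and C7-O2 drops to a single bond.

The saddle point and the minima on both sides were optimised at B3LYP-D3(BJ)/def2-SVP, and every other level here is a single point on those geometries. Before planning anything around this silyl group, I have three plain questions. How high is the barrier for taking silicon from N8 to O2? How much does that number differ from level to level? And what reaction energy comes with it at each level?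

What follows is electronic energy at B3LYP-D3(BJ)/def2-SVP in the gas phase, with each barrier counted from the reactant at its lowest located minimum, wherever nothing else is named. The geometry's own level gives a barrier that comes to 15.5 kcal/mol in electronic energy above the reactant at its lowest located minimum at B3LYP-D3(BJ)/def2-SVP in the gas phase. Swap just the basis set on those same geometries and the calculation has a barrier that comes to 14.4 kcal/mol in electronic energy above the reactant at its lowest located minimum at B3LYP-D3(BJ)/6-31G(d)//B3LYP-D3(BJ)/def2-SVP in the gas phase. Next to it, on that same basis set, stands a barrier that comes to 13.8 kcal/mol in electronic energy above the reactant at its lowest located minimum at B3LYP/6-31G(d)//B3LYP-D3(BJ)/def2-SVP in the gas phase. A different functional on the original basis set brings a barrier that comes to 13.7 kcal/mol in electronic energy above the reactant at its lowest located minimum at PBE0-D3(BJ)/def2-SVP//B3LYP-D3(BJ)/def2-SVP in the gas phase. Another one on that basis set has a barrier that comes to 15.2 kcal/mol in electronic energy above the reactant at its lowest located minimum at ωB97X-D/def2-SVP//B3LYP-D3(BJ)/def2-SVP in the gas phase. The last level differs in both functional and basis set, with a barrier that comes to 16.6 kcal/mol in electronic energy above the reactant at its lowest located minimum at M06-2X/6-311+G(d,p)//B3LYP-D3(BJ)/def2-SVP in the gas phase.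

Now the reaction energy, in the same order. The geometry's own level gives a reaction energy that comes to 6.5 kcal/mol in electronic energy between the reactant and the product, each at its lowest located minimum at B3LYP-D3(BJ)/def2-SVP in the gas phase. The first of the other levels has a reaction energy that comes to 5.2 kcal/mol in electronic energy between the reactant and the product, each at its lowest located minimum at B3LYP-D3(BJ)/6-31G(d)//B3LYP-D3(BJ)/def2-SVP in the gas phase. The second has a reaction energy that comes to 4.5 kcal/mol in electronic energy between the reactant and the product, each at its lowest located minimum at B3LYP/6-31G(d)//B3LYP-D3(BJ)/def2-SVP in the gas phase. The third brings a reaction energy that comes to 7.7 kcal/mol in electronic energy between the reactant and the product, each at its lowest located minimum at PBE0-D3(BJ)/def2-SVP//B3LYP-D3(BJ)/def2-SVP in the gas phase. The fourth shows a reaction energy that comes to 7.5 kcal/mol in electronic energy between the reactant and the product, each at its lowest located minimum at ωB97X-D/def2-SVP//B3LYP-D3(BJ)/def2-SVP in the gas phase. The fifth has a reaction energy that comes to 5.7 kcal/mol in electronic energy between the reactant and the product, each at its lowest located minimum at M06-2X/6-311+G(d,p)//B3LYP-D3(BJ)/def2-SVP in the gas phase.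

That leaves the five other levels set beside the geometry's own level, one at a time. To begin with, going from B3LYP-D3(BJ)/def2-SVP to B3LYP-D3(BJ)/6-31G(d)//B3LYP-D3(BJ)/def2-SVP, in electronic energy in the gas phase, lowers the barrier, counted from the reactant at its lowest located minimum, by 1.1 kcal/mol. Next, going from B3LYP-D3(BJ)/def2-SVP to B3LYP/6-31G(d)//B3LYP-D3(BJ)/def2-SVP, in electronic energy in the gas phase, lowers the barrier, counted from the reactant at its lowest located minimum, by 1.7 kcal/mol. Then going from B3LYP-D3(BJ)/def2-SVP to PBE0-D3(BJ)/def2-SVP//B3LYP-D3(BJ)/def2-SVP, in electronic energy in the gas phase, lowers the barrier, counted from the reactant at its lowest located minimum, by 1.8 kcal/mol. For the fourth, going from B3LYP-D3(BJ)/def2-SVP to ωB97X-D/def2-SVP//B3LYP-D3(BJ)/def2-SVP, in electronic energy in the gas phase, moves the barrier, counted from the reactant at its lowest located minimum, by 0.3 kcal/mol: the two values count as about the same. Finally, going from B3LYP-D3(BJ)/def2-SVP to M06-2X/6-311+G(d,p)//B3LYP-D3(BJ)/def2-SVP, in electronic energy in the gas phase, raises the barrier, counted from the reactant at its lowest located minimum, by 1.1 kcal/mol.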